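`C[C@@H:8]1[C:5](=O)[CH:9]=[C:4]1c1c(F)c(F)c(F)c(F)c1F>>C/[CH:8]=[C:4](/c1c(F)c(F)c(F)c(F)c1F)[CH:9]=[C:5]=O`

`CC(=O)O[C:4]1=[CH:9][C:5](=O)[C@H:8]1C>>CC(=O)O/[C:4]([CH:9]=[C:5]=O)=[CH:8]/C`

Each of the two reactions drawn here, read from left to right, is an electrocyclic ring opening of a cyclobutenone to a vinylketene.

The two reactants differ at a single position: the group on C4 is pentafluorophenyl in the pentafluorophenyl member and acetoxy in the acetoxy member. In the pentafluorophenyl member, C4 is bonded to a carbon of a benzene ring that carries five fluorine atoms. In the acetoxy member, C4 is bonded to an oxygen atom, and that oxygen is bonded to the carbonyl carbon of an acetyl unit. The rest of the two drawings is alike. Each reactant is a cyclobutenone, a four-membered ring of carbon atoms. C5 is the ketone carbon. C9 carries one hydrogen and is double-bonded to C4. C8 carries one hydrogen and a methyl group, is a stereocentre as drawn, and closes the ring through its bonds to C4 and C5. In both members C5-C8 breaks, and no new bond forms between atoms that were apart. As drawn, C5-C9 rises to a double bond, C4-C8 rises to a double bond, and C9-C4 drops to a single bond. The changed group sits on C4, which is bonded to C8, one end of the breaking bond. Each product is an open chain: C5 keeps its oxygen and is double-bonded to C9 as a ketene unit, while C4, still bearing its group, is double-bonded to C8, which bears the methyl group.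

The barriers are given in electronic energy, in the gas phase; gaps of 1.0 kcal/mol or less are left uncalled; each structure is the one optimised at B3LYP-D3(BJ)/def2-SVP, whatever the level of its energy; the zero of both barriers is the reactant at its lowest located minimum. At B3LYP-D3(BJ)/def2-SVP one finds a barrier of 30.7 kcal/mol for the pentafluorophenyl member and of 26.5 kcal/mol for the acetoxy member: the acetoxy member has the lower barrier, by 4.2 kcal/mol. The pentafluorophenyl member's barrier stands at 33.7 kcal/mol and the acetoxy member's at 29.9 kcal/mol at ωB97M-V/def2-TZVP; the acetoxy member's is the lower by 3.8 kcal/mol. The change from B3LYP-D3(BJ)/def2-SVP to ωB97M-V/def2-TZVP moves the pentafluorophenyl member's barrier by +3.0 kcal/mol and the acetoxy member's by +3.4 kcal/mol; the gap between the two, counted as the acetoxy member's barrier less the pentafluorophenyl member's, changes from -4.2 kcal/mol to -3.8 kcal/mol, by 0.4 kcal/mol. Across 350 counted pairs of 307 reactions in this class, the median size of a barrier's move is 3.1 kcal/mol, that of a gap's move 0.5 kcal/mol; 0.9 kcal/mol or less is the move of eight gaps in ten; counted over the 237 pairs whose gap is called at B3LYP-D3(BJ)/def2-SVP: the same order at ωB97M-V/def2-TZVP in 192, the other order in none, too close to call in 45; this pair is one of those counted. Where a further pair of the class comes in, the gap at B3LYP-D3(BJ)/def2-SVP stands for the gap at ωB97M-V/def2-TZVP, give or take 0.9 kcal/mol in eight cases of ten; a barrier by itself moves by 3.1 kcal/mol in the median, at least twice as far as a gap (0.5 kcal/mol); how true either level is lies outside these numbers. With 0.4 kcal/mol, the move of this pair's gap lies within the allowance of 0.9 kcal/mol; the pair's order holds: the acetoxy member has the lower barrier at B3LYP-D3(BJ)/def2-SVP and at ωB97M-V/def2-TZVP.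

How often such an estimate holds was counted on some computed cases of the class; for further cases it may hold less often.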